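In `C[O:4][CH:9](N)[CH2:6][N:2](C)O>>C[O:4][CH2:6][CH:9](N)[N:2](C)O` the bonds C9-N2 and C6-O4 form and the bonds C9-O4 and C6-N2 break. The steps classed with this one are steps that start from one molecule, taken from two public data sets and computed anew; they share one pattern of bonds with it: a carbon-nitrogen bond forms, a carbon-oxygen bond forms, a carbon-nitrogen bond breaks and a carbon-oxygen bond breaks. In the steps of one class the same bonds change and the same ones share an atom; the members have at most 9 non-hydrogen atoms.

What molecule do you start from? It is an open chain built on two neighbouring carbons, C9 and C6, with no ring anywhere in the drawing and no formal charge on any atom. Look at the two carbons in turn. What does C9 bear? It has one hydrogen, an amino group and the oxygen O4, and O4 carries a methyl group, which gives you a methoxy group on this carbon. You therefore find an oxygen and a nitrogen on the same carbon. And C6? It is a methylene carbon, with two hydrogens, and its remaining bond goes to N2. What does N2 carry beyond C6? It has a methyl group and a hydroxyl group, and the oxygen of that hydroxyl group is not one of the reacting atoms. How many reacting atoms are there? There are four: O4, C9, C6 and N2, and at the saddle point they form a ring of four atoms. What is new in the product? The methoxy group now stands on C6, and C9 now bears two nitrogens, the amino nitrogen and N2.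

In this class one molecule passes through the saddle point; its barriers here are measured from the minimum at the reactant end of the path, at B3LYP-D3(BJ)/def2-SVP, on that level's own geometries and harmonic frequencies, the gas ideal at 1 atm, 298.15 K. A Gibbs free energy of activation adds to the electronic barrier the changes in zero-point energy, thermal enthalpy and, times minus the temperature, entropy. This step's barrier: 78.2 kcal/mol in electronic energy, 74.2 kcal/mol in free energy; the correction is -4.0 kcal/mol. -0.4 kcal/mol is the entropy term by itself: translation and nearly all rotation of the single molecule carry through to the saddle point unchanged. The class is counted over 104 steps: their median correction is -4.1 kcal/mol, and four in five of them fall between -5.5 kcal/mol and -2.4 kcal/mol; the step told here lies inside that range. To estimate a further step of this class, take 4.1 kcal/mol off its electronic barrier and expect to be within 1.7 kcal/mol, as for at least four in five counted steps. On this step the rule predicts 74.1 kcal/mol, the calculation finds 74.2 kcal/mol, 0.1 kcal/mol away, inside the margin. This step's electronic barrier is better taken from ωB97M-V/def2-TZVP, which on the same geometries gives 86.4 kcal/mol.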